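Let us name the bonds to be made and broken in `c1ccccc1NC(OC1CCN(C[C:2]#[CH:1])CC1)=O.[N:8](Cc1ccc(cc1)F)=[N+:7]=[N-:5]>>c1cc(NC(OC2CCN(C[c:2]3[n:5][n:7][n:8]([cH:1]3)Cc3ccc(F)cc3)CC2)=O)ccc1`: C1-N8 and C2-N5 form. And what has to break? No bond between these atoms breaks: C1-C2, N8-N7 and N7-N5 all remain in the product, as bonds of the new ring.

In kind, the step is a cycloaddition of an azide to a terminal alkyne that gives the 1,4-triazole.

Now look at what sits on the reacting atoms, because you should always read the neighbours off the drawing. C1 carries one hydrogen. C2 carries a methylene group, which links it to the ring nitrogen of the substrate. N8 carries the methylene group of the fluorobenzyl azide. N7 bears the formal positive charge, and N5, the terminal nitrogen, bears the formal negative charge. The origin of both geometries and energies is OrbMol v2, which is a neural network potential. The potential imitates ωB97M-V/def2-TZVPD. A small network trained on similar steps at the potential's target DFT level corrected geometries and energies alike.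

That leaves you with some open questions. Are the two new contacts equally long at the transition state, or is one of them shorter? The transition state shows lengths of 2.12 Å for C1-N8 and 2.18 Å for C2-N5 at the transition state.

You need one note for the next numbers: the charges and the Wiberg bond orders stem from GFN2-xTB. How far have the new bonds formed? This saddle point has a C1-N8 bond order of 0.26 at the saddle point and a C2-N5 bond order of 0.26. And what about the bonds inside each partner? Here you find a C1-C2 bond order of 2.57, an N8-N7 bond order of 1.46 and an N7-N5 bond order of 2.08.

Which partner gives up electrons? The substrate has given up electron density at the transition state, and the fluorobenzyl azide has taken up electron density at the saddle point.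

Set the new bonds beside their final lengths: the computation gives C1-N8 measuring 1.35 Å at the product end of the path and a C2-N5 distance of 1.36 Å in the path's last minimum.

Now we come to the energies, so you need to know their origin. For everything below, barriers are counted from the complex of both partners, as gas-phase electronic energy. How high is this step? The calculation puts it at a 27.2 kcal/mol barrier. And where does the step end? Here you read a -70.2 kcal/mol reaction energy between the minima at either end. The start is one located arrangement of the partners, in one conformer, which need not be the lowest.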